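Look first at what sits on the reacting carbons. The ketene `O=[C:7]=[C:2](Cl)Cl` has two chlorine atoms on C2, and its neighbour C7 carries the oxygen. The alkyne `CC(C)([Si](C)(C)C)[C:1]#[CH:6]` is a terminal one: C6 bears a hydrogen, and C1 bears a carbon that holds two methyl groups and a trimethylsilyl group. The silicon stands one carbon away from C1, not on it. The product is `CC(C)([Si](C)(C)C)[C:1]1=[CH:6][C:7](=O)[C:2]1(Cl)Cl`. The step drawn here, read from left to right, is a [2+2] cycloaddition of a ketene with an alkyne to a cyclobutenone.

The product side has a four-membered ring, made of carbon atoms alone, with a ketone carbonyl in it. Two bonds form. C2-C1 joins the chlorine-bearing carbon of the ketene to the alkyne carbon that holds the silicon-bearing substituent. C7-C6 joins the carbonyl carbon to the alkyne carbon with the hydrogen. No bond is gone outright. C2-C7, the carbon-carbon double bond of the ketene, drops to a single bond. C6-C1, the triple bond of the alkyne, is a double bond in the product, the one double bond between ring carbons. In the ring, C2 stands between C1 and C7, and C7 stands between C2 and C6.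

The geometries come from B3LYP-D3(BJ)/def2-SVP and stay the same at both levels; the comparison is of electronic energies in the gas phase; a reaction energy is the difference between the separate, relaxed molecules of the two sides. This step's reaction energy reads -52.1 kcal/mol at B3LYP/def2-SVP and -62.6 kcal/mol at B3LYP-D3(BJ)/def2-SVP, a shift of -10.5 kcal/mol. For this class (108 counted steps), the same change of level shifts the reaction energy by -6.2 kcal/mol in the median, by -8.9 kcal/mol to -4.2 kcal/mol in eight of ten; this step is among those counted and lies under that span. For a further step in this class, its reaction energy at B3LYP/def2-SVP less 6.2 kcal/mol stands for the one at B3LYP-D3(BJ)/def2-SVP; 2.7 kcal/mol is the margin (how far that span reaches from its median); such a margin covers the move from one level to the other and says nothing of the error left at the second. For this step the rule yields -52.1 kcal/mol less 6.2 kcal/mol, that is -58.3 kcal/mol, against -62.6 kcal/mol at B3LYP-D3(BJ)/def2-SVP; the difference, 4.3 kcal/mol, is outside the margin; the rule aside, 10.5 kcal/mol separates the value at B3LYP/def2-SVP from the value at B3LYP-D3(BJ)/def2-SVP.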